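I start with what the forecaster had in hand. It saw the two drawn molecules, the list of bonds that change, and the question. It saw no number. Let me name the players: partner A is `C[CH2:3]C`, which bears C3 and H3, and partner B is `[H]/[N:9]=[CH:6]/[N:1]=[C:8]=C`, which bears N1, C6, C8 and N9.

I read the drawing. C3-C8 forms. N9-H3 forms. C3-H3 breaks. I walk round the reacting atoms: C3, H3, N9, C6, N1, C8. That is a ring of six atoms at the transition state. In the product the isopropyl group stands on C8, and N9 carries the hydrogen that came from C3.

Now the forecaster's line of thought, kept short. The forecaster reasoned that a saturated alkane has no pi bond to lend to such a cyclic transfer. It reasoned that breaking an unactivated carbon-hydrogen bond would be costly. The forecaster thought the two methyl groups on C3 would help somewhat. It thought the terminal nitrogen would accept the hydrogen decently, and that the shift of double bonds along the chain should run smoothly. The forecaster judged the energy gain of the reaction to be moderate. From all this it expected a costly climb above the complex of the two partners. For the geometry, the forecaster pictured the hydrogen about midway between its two atoms. It expected the new carbon-carbon bond to be still long at that point. The forecaster concluded that the transition state would be central.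

Now I go to the calculation, geometry to begin with. I ask about the carbon-carbon contact. The optimised saddle point has C3-C8 measuring 2.16 Å at the transition state. On that distance, the forecast of 2.20 Å for C3-C8 came out 0.04 Å too long, which counts as a hit. For reference, the same pair ends as C3-C8 measuring 1.52 Å at the product end of the path.

Next the bond that breaks. It starts as C3-H3 measuring 1.10 Å at the reactant end of the path. At the saddle point I find C3-H3 measuring 1.33 Å at the transition state. The forecast of 1.35 Å for C3-H3 came out 0.02 Å too long, which counts as a hit. The hydrogen's other side shows N9-H3 measuring 1.37 Å.

What moves along the reaction coordinate? The structure has a single imaginary frequency of 1510i cm-1. Within that mode, N9-H3 makes up 52% of the stretching of the three forming and breaking bonds in the imaginary mode, and C3-H3 makes up 47% of the stretching of the three forming and breaking bonds in the imaginary mode. For the third bond, C3-C8 makes up 1% of the stretching of the three forming and breaking bonds in the imaginary mode.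

How far have the bonds come? I need a convention: the charges are IAO charges and the bond orders are of Wiberg's kind, in the IAO basis, at B3LYP-D3(BJ)/def2-SVP. Bond by bond: C3-C8 has covered 36% of the way to its product bond order at the transition state; N9-H3 has covered 43% of the way to its product bond order; C3-H3 has covered 53% of the way to its product bond order. Then the mean: on average the three forming and breaking bonds stand at 44% of their change in bond order. The calculation also reports a synchronicity of 0.90 at the transition state, and the path runs in one stage. As to where the saddle point lies along the way, the blind forecast that the transition state would be central holds: this is a central transition state.

Does charge move between the partners? Partner A has given up 0.15 e of charge at the transition state.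

Now the energies. The convention comes before any of them: the level is ωB97M-V/def2-TZVP//B3LYP-D3(BJ)/def2-SVP in the gas phase and the energies are given in electronic energy, unless something else is named; a barrier is counted from the complex of the two partners. I look at the cost of deforming each molecule. The electronic distortion energy of partner A at B3LYP-D3(BJ)/def2-SVP in the gas phase, 27.1 kcal/mol, and that of partner B, 26.4 kcal/mol, are about the same. Against that stands an electronic interaction energy of -19.8 kcal/mol between the two distorted partners at the transition state at B3LYP-D3(BJ)/def2-SVP in the gas phase. From the free molecules the calculation has a barrier in electronic energy above the separated molecules at B3LYP-D3(BJ)/def2-SVP in the gas phase that comes to 33.6 kcal/mol. The two ends of the path are linked by a -34.2 kcal/mol reaction energy in electronic energy between the minima at the two ends of the path at ωB97M-V/def2-TZVP//B3LYP-D3(BJ)/def2-SVP in the gas phase.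

One question is left: how high is the climb from the complex? The answer is a barrier in electronic energy above the complex of the two partners at ωB97M-V/def2-TZVP//B3LYP-D3(BJ)/def2-SVP in the gas phase that comes to 41.9 kcal/mol. On this height, the blind forecast of 45.0 kcal/mol for the barrier in electronic energy above the complex of the two partners at ωB97M-V/def2-TZVP//B3LYP-D3(BJ)/def2-SVP in the gas phase came out 3.1 kcal/mol too high.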